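The acetoxymethyl member: `CC(=O)OC[C:5]1=[CH:7][C@H:1](C)[S:6](=O)(=O)[CH2:3]1>>CC(=O)OC[C:5](/[CH:7]=[CH:1]/C)=[CH2:3].O=[S:6]=O`. The cyanomethyl member: `C[C@H:1]1[CH:7]=[C:5](CC#N)[CH2:3][S:6]1(=O)=O>>C/[CH:1]=[CH:7]/[C:5](CC#N)=[CH2:3].O=[S:6]=O`.

The two reactions shown share their class: either one, taken from left to right as drawn, is a cheletropic loss of sulfur dioxide from a 3-sulfolene to a diene.

The single change between the two is the group on C5: the acetoxymethyl member carries an acetoxymethyl group there, the cyanomethyl member a cyanomethyl group. In both members the left-hand side is one molecule, a ring of five atoms running S6, C1, C7, C5, C3 and back to S6. S6 carries two oxygens, C1 a methyl group, and C5 and C7 share the ring's double bond. The right-hand side is two molecules: sulfur dioxide, which holds S6 and its two oxygens, and an open-chain diene whose four carbons run C3, C5, C7, C1, with a double bond at each end. Two bonds are gone: C1-S6 breaks and C3-S6 breaks. No new pair of atoms is joined on the right-hand side. C1-C7 rises to a double bond, C5-C3 rises to a double bond, and C7-C5 drops to a single bond. The changed group stands on C5 on each side: directly on an atom whose bonds change, next to C3 and C7, and further off from S6 and C1.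

The four reaction energies are computed at B3LYP-D3(BJ)/def2-SVP for the gas phase; one definition serves both members: right-hand side less left-hand side, taken between the separate, relaxed molecules of the two sides; two reaction energies within 1.0 kcal/mol of each other are too close to call; otherwise the more negative one is named as the lower; neither kind of energy has structures of its own: structures and harmonic frequencies are those of B3LYP-D3(BJ)/def2-SVP; in the free energies the temperature is 298.15 K and each molecule is an ideal gas at 1 atm; where one molecule becomes two, vibration is traded for the free motion of a further molecule, and the entropy so gained puts the reaction energy in free energy below the electronic one.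

Taken in electronic energy, the reaction energy is 8.8 kcal/mol in the acetoxymethyl member's case and 7.2 kcal/mol in the cyanomethyl member's: the cyanomethyl member is lower in reaction energy by 1.6 kcal/mol.

For the reaction energy in free energy the calculation returns -7.4 kcal/mol for the acetoxymethyl member and -9.3 kcal/mol for the cyanomethyl member, so that the cyanomethyl member lies 1.9 kcal/mol lower.

On paper, the cyanomethyl member's reaction forwards and the acetoxymethyl member's backwards add up to an exchange, whose energy is the cyanomethyl member's reaction energy less the acetoxymethyl member's.

The step from electronic energy to free energy changes the reaction energy of the acetoxymethyl member by -16.2 kcal/mol and that of the cyanomethyl member by -16.5 kcal/mol; that takes the difference from -1.6 kcal/mol to -1.9 kcal/mol: a change of 0.3 kcal/mol.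

From 285 reactions of this class 365 pairs were formed and counted: the median sizes are 16.4 kcal/mol for the shift of a reaction energy and 0.4 kcal/mol for the change of a difference; in eight pairs out of ten the change stays at 0.8 kcal/mol or less; for the 269 pairs that can be ranked in electronic energy, the ranking in free energy is the same in 248, reversed in none and too close to call in 21; this pair was itself counted.

If the pair is a new one of this class, the difference in electronic energy serves as the estimate in free energy, to within 0.8 kcal/mol eight times out of ten; the ranking is kept in 248 of 269 ranked pairs; the 0.4 kcal/mol of a difference compares with 16.4 kcal/mol for a reaction energy on its own: at least double; the counts compare one setting with the other and give no verdict on the harmonic treatment.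

The rule, applied to this pair, misses by 0.3 kcal/mol, within the 0.8 kcal/mol allowed; the ranking is the same both times: the cyanomethyl member lies lower in electronic energy and in free energy.

How often such an estimate holds was counted on some computed cases of the class; for further cases it may hold less often.

The electronic reaction energies are better taken from ωB97M-V/def2-TZVP, which on the same geometries gives +17.7 kcal/mol for the acetoxymethyl member and +16.1 kcal/mol for the cyanomethyl member.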